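The forecaster could see the drawing of the ketone, the list of bonds that change, the level, the medium and what it was asked to estimate. It could see no number from the calculation. As a chemist who makes such molecules, I start from the same drawing.

The reaction as drawn is `C[C:8]1=[C:6](c2cc(F)cc(F)c2)[C@H:2]2CC[C@@H:3]1[C:7]2=[O:5]>>C[C:8]1=[CH:3]CC[CH:2]=[C:6]1c1cc(F)cc(F)c1.[C-:7]#[O+:5]`.

The step drawn here, read from left to right, is a cheletropic loss of carbon monoxide from a cyclic ketone to a diene.

On the left stands a bridged ketone. C7, the carbonyl carbon, is bonded to O5 and spans the two bridgeheads C2 and C3. A two-carbon chain joins these bridgeheads on one side, and the double bond C6-C8 joins them on the other. C2 is bonded to C6, which carries the aryl ring with its two fluorines. C3 is bonded to C8, which carries the methyl group.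

On the right stands a six-membered ring with two double bonds, and beside it carbon monoxide. Reading across the arrow, C2-C7 and C3-C7 break. C2-C6 rises to a double bond, C8-C3 rises to a double bond, C7-O5 rises to a triple bond, and C6-C8 drops to a single bond.

The forecaster reasoned that the old double bond would take up the electrons of the two breaking bonds in an allowed way. It thought that this would keep the climb down for a step that cuts two carbon-carbon bonds. The forecaster argued that a conjugated diene and a very stable small molecule should also help the step along. It concluded that the barrier would be fairly easy to pass.

The forecaster then reasoned that the two breaking bonds would differ. It mistakenly thought that any radical or allylic character at a bridgehead should spread better on the aryl side than on the methyl side, though such character can reach the aryl ring only from C3, on the methyl side. The forecaster expected C2-C7 to be the longer bond at the transition state and C3-C7 the shorter one.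

The forecaster assumed that the whole step would give off a good deal of heat. It expected the new diene to be only partly formed at the top of the climb. The forecaster concluded that the transition state should be central.

Now to the calculation, beginning with the two bridge bonds. The first, C2-C7, shows a C2-C7 distance of 1.54 Å at the reactant end of the path and then a C2-C7 distance of 2.04 Å at the transition state.

The forecast of 2.18 Å for C2-C7 came out 0.14 Å too long, which counts as a hit.

The second, C3-C7, shows a C3-C7 distance of 1.54 Å at the reactant end of the path and then a C3-C7 distance of 2.16 Å at the transition state.

The forecast of 2.02 Å for C3-C7 came out 0.14 Å too short, which counts as a hit. But the guess that C2-C7 would be the longer of the two bonds does not hold.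

How far have the bonds come at the top of the climb? For that question, bond orders are Wiberg bond orders in the IAO basis and charges are IAO charges, at B3LYP-D3(BJ)/def2-SVP. The two bridge bonds stand at a C2-C7 bond order of 0.42 at the transition state and a C3-C7 bond order of 0.36. Around the ring, the optimised structure has a C2-C6 bond order of 1.33, a C8-C3 bond order of 1.40 and a C6-C8 bond order of 1.32. The departing carbonyl has a C7-O5 bond order of 2.22. On the charges, the computed structures give C7 with a charge of 0.40 e at the reactant end of the path and C7 with a charge of 0.18 e at the transition state.

C2-C7 stands at 54% of its change in bond order, and C3-C7 stands at 61% of its change in bond order. The two breaking bonds have made 57% of their change in bond order on average, with a synchronicity of 0.94 at the transition state. Along the path the bonds change in one stage.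

The blind forecast that the transition state would be central holds: the transition state is central.

Energies come next. From here on, energies are given in enthalpy at ωB97M-V/def2-TZVP//B3LYP-D3(BJ)/def2-SVP in the gas phase, unless something else is named, and a barrier is counted from the reactant at its lowest located minimum. Comparing the two ends of the step, the calculation has a reaction energy of 7.2 kcal/mol in enthalpy between the separate, relaxed molecules of the two sides at ωB97M-V/def2-TZVP//B3LYP-D3(BJ)/def2-SVP in the gas phase. At this level the step takes in heat, so the guess that it would give off a good deal of heat does not hold.

Solvent is a separate question. Going from the gas phase to the SMD (solvation model based on density) continuum model of toluene at B3LYP-D3(BJ)/def2-SVP, in electronic energy, raises the barrier, counted from the reactant at its lowest located minimum, by 2.4 kcal/mol. Going from the gas phase to the SMD (solvation model based on density) continuum model of acetonitrile at B3LYP-D3(BJ)/def2-SVP, in electronic energy, raises the barrier, counted from the reactant at its lowest located minimum, by 3.2 kcal/mol.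

Last comes the climb itself. The barrier in enthalpy above the reactant at its lowest located minimum in the gas phase, always with the saddle point and the minima on both sides as optimised at B3LYP-D3(BJ)/def2-SVP, comes to 34.2 kcal/mol at B3LYP-D3(BJ)/def2-SVP, 31.3 kcal/mol at B3LYP-D3(BJ)/def2-TZVP, 34.7 kcal/mol at M06-2X/def2-TZVP, 41.9 kcal/mol at ωB97X-D/def2-SVP and 37.1 kcal/mol at ωB97M-V/def2-TZVP.

The blind forecast of 23.0 kcal/mol for the barrier in enthalpy above the reactant at its lowest located minimum at ωB97M-V/def2-TZVP//B3LYP-D3(BJ)/def2-SVP in the gas phase came out 14.1 kcal/mol too low.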